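`CCC(=O)[C@H:7]1[CH2:9][C:5](C(F)(F)F)=[N:6]1>>CCC(=O)/[CH:7]=[N:6]/[C:5](C(F)(F)F)=[CH2:9]`

`CCC[C@H:7]1[CH2:9][C:5](C(F)(F)F)=[N:6]1>>CCC/[CH:7]=[N:6]/[C:5](C(F)(F)F)=[CH2:9]`

The pair shown is made of two reactions of a single class: each time, from left to right as drawn, a four-electron ring opening of a 1-azetine.

The two reactions differ in one group: the propanoyl member carries a propanoyl group on C7 and the propyl member a propyl group, so the carbon attached to C7 is a carbonyl carbon in the propanoyl member and a methylene carbon in the propyl member. On the left-hand side of each reaction stands a four-membered ring of three carbon atoms and one nitrogen atom. The ring runs through C7, C9, C5 and N6, with a trifluoromethyl group on C5, a double bond between C5 and N6, and C9 as a methylene carbon. On the right-hand side of each reaction stands an open chain, running from the group on C7 through N6 and C5 to C9. The C9-C7 bond breaks. C9-C5 rises to a double bond, which makes C9 a terminal methylene carbon. N6-C7 rises to a double bond. C5-N6 drops to a single bond. On both sides the changed group sits directly on C7, an atom whose bonds change: on the left-hand side C7 is the ring carbon singly bonded to C9 and N6, and on the right-hand side it is the chain carbon double-bonded to N6.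

The reaction energies compared are electronic ones, for the gas phase; two reaction energies within 1.0 kcal/mol of each other are too close to call; otherwise the more negative one is named as the lower; a reaction energy is, for both members, the difference between the reactant and the product, each at its lowest located minimum, left-hand side subtracted from right-hand side; structures are not part of the comparison: reactants and products are those optimised at B3LYP-D3(BJ)/def2-SVP for both levels.

At B3LYP-D3(BJ)/def2-SVP the reaction energy of the propanoyl member is -10.0 kcal/mol and that of the propyl member -9.8 kcal/mol; neither is named as the lower, since 0.2 kcal/mol is too close to call.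

The propanoyl member has a reaction energy of -4.0 kcal/mol at ωB97M-V/def2-TZVP, the propyl member one of -5.5 kcal/mol: the propyl member is lower in reaction energy by 1.5 kcal/mol.

On paper, the propyl member's reaction forwards and the propanoyl member's backwards add up to an exchange, whose energy is the propyl member's reaction energy less the propanoyl member's.

Putting ωB97M-V/def2-TZVP in place of B3LYP-D3(BJ)/def2-SVP shifts the propanoyl member's reaction energy by +6.0 kcal/mol and the propyl member's by +4.3 kcal/mol; the difference between the two changes by 1.7 kcal/mol, from +0.2 kcal/mol to -1.5 kcal/mol.

The count for this class covers 399 pairs built from 336 reactions: by size, reaction energies shift by 5.2 kcal/mol in the median and differences change by 0.8 kcal/mol; eight in ten differences change by no more than 1.6 kcal/mol; a lower member is named at B3LYP-D3(BJ)/def2-SVP in 308 pairs; at ωB97M-V/def2-TZVP that member stays lower in 261, gives way in none, and the call is too close in 47; this pair is one of the pairs counted for the class.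

For a pair of the class that was not counted, the difference at B3LYP-D3(BJ)/def2-SVP is kept as the estimate at ωB97M-V/def2-TZVP, with 1.6 kcal/mol either way covering eight cases out of ten; of the 308 ranked pairs the ranking survives in 261; one reaction energy alone shifts by 5.2 kcal/mol in the median, at least double the 0.8 kcal/mol of a difference; agreement between the two settings is counted; the accuracy of either level is a separate matter.

Carried over unchanged, this pair's difference would be off by 1.7 kcal/mol, outside the 1.6 kcal/mol allowed; and a ranking is possible at ωB97M-V/def2-TZVP (the propyl member lower) but not at B3LYP-D3(BJ)/def2-SVP.

How often such an estimate holds was counted on some computed cases of the class; for further cases it may hold less often.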